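`[CH3:7][OH:5].COC(OC)[CH:3]=[O:1]`

Start with what sits where. The aldehyde carbon C3 carries the carbonyl oxygen O1 and one hydrogen, and its neighbour on the other side is a carbon bearing two methoxy groups. The other partner is methanol: C7 carries three hydrogens, one of them H7, and the hydroxyl oxygen O5, which holds H5. As drawn, the change is `[CH3:7][OH:5].COC(OC)[CH:3]=[O:1]>>[CH2:7]=[O:5].COC(OC)[CH2:3][OH:1]`. As drawn, from left to right, this step is an uncatalysed transfer of two hydrogens from an alcohol to a carbonyl group. The two molecules that come out are `C=O` and `COC(CO)OC`.

H7 must leave C7 and land on C3, and H5 must leave O5 and land on O1. So two bonds form, H7-C3 and H5-O1, and two break, H7-C7 and O5-H5. C7-O5 rises to a double bond and C3-O1 drops to a single bond.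

The forecaster reasoned that both hydrogens would move in one event through a single saddle point. It thought that no charge-separated intermediate would appear. The forecaster argued that H5-O1 would change before H7-C3 because proton motion between two oxygens should be cheap. It reasoned that partial protonation of O1 would make C3 more electrophilic. The forecaster expected the exchange to be mildly uphill because formaldehyde should be a comparatively unstable carbonyl. It concluded that the transition state would be late, with H7-C7 largely broken and H7-C3 largely made. The forecaster reasoned that the hydride crossing between C7 and C3 would set the barrier.

A word on the numbers: here the level is B3LYP-D3(BJ)/def2-SVP in the gas phase, energies are told in electronic energy and a barrier is measured from the complex of the two partners, save where something else is named. The bond orders are of Wiberg's kind, in the IAO basis.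

Now the shape of the path. The blind forecast that the path would run in one stage holds: the path has a single stage. For H7-C3 and H5-O1, the two new contacts, at 6% of the stretch of the path in which the bonds change, the electronic energy at B3LYP-D3(BJ)/def2-SVP in the gas phase is 12.1 kcal/mol above the complex of the two partners, with H7-C3 at 1.86 Å (bond order 0.06), H5-O1 at 1.62 Å (0.11), H7-C7 at 1.11 Å (0.88), O5-H5 at 0.98 Å (0.76).

Where does the transition state lie? The transition state lies at 47% of the stretch of the path in which the bonds change. The blind forecast that the transition state would be late does not hold: the four forming and breaking bonds have made 50% of their change in bond order at the transition state, on average: by that measure (under 40% early, over 60% late) it is central; where it lies on the way, in per cent of the stretch, is another measure.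

Do the bonds on the breaking side change together or one after the other? Along the path H7-C7 and O5-H5 change together. On the two new bonds, the blind forecast that H5-O1 would change before H7-C3 along the path stays open: the calculation does not settle it.

How high is the climb? The calculation gives a 34.5 kcal/mol barrier at ωB97M-V/def2-TZVP//B3LYP-D3(BJ)/def2-SVP in the gas phase, in electronic energy, above the complex of the two partners. For the path itself, the figure is a 29.4 kcal/mol barrier at B3LYP-D3(BJ)/def2-SVP in the gas phase, in electronic energy, above the complex of the two partners. The blind forecast of 33.0 kcal/mol for the barrier in electronic energy above the complex of the two partners at B3LYP-D3(BJ)/def2-SVP in the gas phase came out 3.6 kcal/mol too high.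

Turning to H7-C7 and O5-H5, at 94% of the stretch of the path in which the bonds change, the electronic energy at B3LYP-D3(BJ)/def2-SVP in the gas phase is 12.0 kcal/mol above the complex of the two partners, with H7-C3 at 1.11 Å (bond order 0.88), H5-O1 at 0.98 Å (0.78), H7-C7 at 1.91 Å (0.06), O5-H5 at 1.69 Å (0.09). At 94% of that stretch the path is not yet at its end: the energy there lies 8.1 kcal/mol above the minimum at the product end of the path. The step carries a reaction energy of 3.9 kcal/mol at B3LYP-D3(BJ)/def2-SVP in the gas phase, in electronic energy, between the minima at the two ends of the path.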